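Student: How close can a forecast made from the structures alone come to the calculated transition state of this reaction?

Tutor: Start with what the forecaster had in front of it: the structures, the bonds that change, the level, the medium and the question. It had no number from the calculation. What it saw was this reaction: `[CH:1]#[N+:3][S-:4].COc1ccc(C[C:6]#[CH:9])cc1>>COc1ccc(C[c:6]2[s:4][n:3][cH:1][cH:9]2)cc1`. The step drawn here, read from left to right, is a 1,3-dipolar cycloaddition of a nitrile sulfide to an alkyne. Partner A is `[CH:1]#[N+:3][S-:4]`, which bears C1, N3 and S4, and partner B is `[CH:9]#[C:6]Cc1ccc(OC)cc1`, which bears C6 and C9.

Read the drawing slowly. C1 carries a hydrogen and is triply bonded to N3. N3 bears the positive formal charge and S4 the negative one. In the other molecule, C6 and C9 share a triple bond. C9 carries a hydrogen, and C6 carries the methylene group that leads to a benzene ring with a methoxy group in the para position. Two bonds form, C1-C9 and S4-C6. The product has a five-membered ring that holds one nitrogen and one sulfur.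

From these structures the forecaster reasoned that C1-C9 would join two small atoms and would be the shorter of the two new bonds. It expected S4-C6 to stay longer, with a large, diffuse sulfur at one end. The forecaster judged that both distances would remain far from their final values. It pictured the alkyne as only partly bent. The forecaster concluded that the transition state would be early for a strongly exergonic ring closure. For the barrier, the forecaster reasoned that partner A would be a high-lying, easily polarized dipole with a small orbital gap to a simple alkyne. It expected a low electronic barrier from that. The forecaster argued that joining two molecules would cost entropy and would put the free-energy barrier well above the electronic one.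

Now let us turn to the calculation, beginning with the shape of the path. In the calculation, the path has a single stage, and the saddle point on it has a single imaginary frequency of 378i cm-1. Within that mode, C1-C9 makes up 85% of the stretching of the two forming bonds in the imaginary mode, and S4-C6 makes up 15% of the stretching of the two forming bonds in the imaginary mode.

What do the new bonds measure at that point? The optimised structure has C1-C9 measuring 2.28 Å at the transition state. The forecast of 2.20 Å for C1-C9 is 0.08 Å shorter than the calculated value and counts as a hit. The sulfur end of the ring comes next, with S4-C6 measuring 2.92 Å. The forecast of 2.50 Å for S4-C6 is 0.42 Å shorter than the calculated value. For scale, the finished ring has C1-C9 measuring 1.43 Å at the product end of the path and S4-C6 measuring 1.74 Å.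

One definition is needed before we go on: by bond order is meant the Wiberg bond order in the IAO basis, by charge the IAO charge, at B3LYP-D3(BJ)/def2-SVP. How far have the bonds come by the saddle point? The bond order of C1-C9 at the transition state, 0.24, is larger than that of S4-C6, 0.17. Inside the partners, the same structure has C1-N3 with a bond order of 2.26 at the transition state and C9-C6 with a bond order of 2.64. C1-C9 stands at 18% of its change in bond order, and S4-C6 stands at 15% of its change in bond order. On average the two forming bonds stand at 17% of their change in bond order. The blind forecast that the transition state would be early holds: the transition state is early.

That leaves the energies, and a convention comes with them: unless the sentence names something else, read every energy as free energy (harmonic, 1 M) at B3LYP-D3(BJ)/def2-TZVP on geometries from B3LYP-D3(BJ)/def2-SVP in the gas phase and every barrier as measured from the separated molecules. Reaching the shape of the saddle point costs each partner something. The electronic distortion energy of partner B at B3LYP-D3(BJ)/def2-SVP in the gas phase, 6.3 kcal/mol, is smaller than that of partner A, 11.1 kcal/mol. The 11.1 kcal/mol of electronic energy to distort partner A, the 6.3 kcal/mol of electronic energy to distort partner B and the electronic interaction energy of -12.1 kcal/mol between them add up to the barrier of 5.3 kcal/mol in electronic energy above the separated molecules at B3LYP-D3(BJ)/def2-SVP in the gas phase.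

Across the whole step, the calculation has a -68.4 kcal/mol reaction energy in free energy (harmonic, 1 M) between the separate, relaxed molecules of the two sides at B3LYP-D3(BJ)/def2-TZVP//B3LYP-D3(BJ)/def2-SVP in the gas phase. The height that the step has to clear is a 17.0 kcal/mol barrier in free energy (harmonic, 1 M) above the separated molecules at B3LYP-D3(BJ)/def2-TZVP//B3LYP-D3(BJ)/def2-SVP in the gas phase. The blind forecast of 21.0 kcal/mol for the barrier in free energy (harmonic, 1 M) above the separated molecules at B3LYP-D3(BJ)/def2-TZVP//B3LYP-D3(BJ)/def2-SVP in the gas phase lies 4.0 kcal/mol over the calculated value.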